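At the reactant end of the path two separate molecules lie side by side in a complex: `FC(F)(F)[C:6]#[N+:9][O-:8]` and `O=C1CCC[CH:2]=[C:3]1F`. The first is a chain in which the carbon C6 carries the trifluoromethyl group and is drawn with a triple bond to N9, a nitrogen with a formal positive charge. N9 is joined in turn to O8, an oxygen with a formal negative charge. The second molecule is a six-membered carbon ring with a keto group. C3, the ring carbon beside the carbonyl carbon, bears a fluorine and is drawn with a double bond to C2, which bears one hydrogen. The product is `O=C1CCC[C@H:2]2[O:8][N:9]=[C:6](C(F)(F)F)[C@@:3]12F`. A comparison of the drawings gives the list of changes. C6-C3 forms and O8-C2 forms, two new bonds in all. C6-N9 drops to a double bond, and C3-C2 drops to a single bond. The product therefore contains a new ring of C2, C3, C6, N9 and O8, which shares the C3-C2 edge with the carbon ring. At the transition state the reacting atoms form a ring of five atoms.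

The drawings leave several things open. Does the path run through an intermediate? Where in the stretch of bond change does the transition state lie? How high is the barrier? How far have the two new bonds come at given points of the path?

Two conventions are needed for the answers: bond orders are Wiberg bond orders in the IAO basis, and energies are given in electronic energy at B3LYP-D3(BJ)/def2-SVP in the gas phase, unless something else is named, and a barrier is counted from the complex of the two partners. On the course of the path, the path runs in one stage.

The things to look at on the climb are the two gaps that have to close, between C6 and C3 and between O8 and C2. In the calculation, at 24% of the stretch of the path in which the bonds change the electronic energy at B3LYP-D3(BJ)/def2-SVP in the gas phase is 14.6 kcal/mol above the complex of the two partners, with C6-C3 at 2.28 Å (bond order 0.20), O8-C2 at 2.37 Å (0.17). The next thing to locate is the top of the profile. According to the computed path, the transition state lies at 31% of the stretch of the path in which the bonds change, and judged by how far the bond changes have come, the transition state is early. The optimised saddle point stands for a barrier of 15.1 kcal/mol in electronic energy above the complex of the two partners at B3LYP-D3(BJ)/def2-SVP in the gas phase. A second energy evaluation on the same geometry yields a barrier of 17.3 kcal/mol in electronic energy above the complex of the two partners at ωB97M-V/def2-TZVP//B3LYP-D3(BJ)/def2-SVP in the gas phase.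

Beyond the top, each new bond has a midpoint of its own change. For the carbon-carbon bond, C6-C3 is half changed at 46% of the stretch of the path in which the bonds change; for the carbon-oxygen bond, O8-C2 is half changed at 52% of that stretch.

What remains is the product end, where the same two distances and their bond orders are read beside the energy of the closing ring. There, at 97% of the stretch of the path in which the bonds change the electronic energy at B3LYP-D3(BJ)/def2-SVP in the gas phase is 26.9 kcal/mol below the complex of the two partners, with C6-C3 at 1.58 Å (bond order 0.92), O8-C2 at 1.63 Å (0.81).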